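What exactly is the barrier of this step, when one saddle point can carry several numbers?

Start with the structures, and take the step as drawn: `C=CC[N:8]=[N+:5]=[N-:1].N#CC[CH:3]=[CH2:2]>>C=CC[N:8]1[N:5]=[N:1][CH2:2][C@H:3]1CC#N`. N8 carries the allyl group, and N1 is the bare terminal nitrogen with the negative charge. C3 carries the cyanomethyl group, and C2 is the unsubstituted methylene end. N8-C3 forms and N1-C2 forms, so a ring of five atoms closes, and the C3-C2 and N5-N8 double bonds drop to single bonds.

As drawn, from left to right, this step is a 1,3-dipolar cycloaddition of an azide to an alkene.

The forecaster reasoned that the methylene insulated the cyano group from the double bond. It reasoned that the alkene was therefore unactivated and the azide a poor dipole. From such partners the forecaster expected no help with the barrier. For the reaction energy the forecaster reasoned that pi bonds would be traded for two new sigma bonds. It expected the new ring and the lost azide stabilisation to offset part of that gain.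

Begin with the bare electronic energy. Unless something else is named, barriers are counted from the separated molecules and given in electronic energy, in the gas phase, at ωB97M-V/def2-TZVP//B3LYP-D3(BJ)/def2-SVP. For this saddle point the calculation gives a barrier of 19.1 kcal/mol above the separated molecules, in electronic energy at ωB97M-V/def2-TZVP//B3LYP-D3(BJ)/def2-SVP in the gas phase. The blind forecast of 24.0 kcal/mol for the barrier in electronic energy above the separated molecules at ωB97M-V/def2-TZVP//B3LYP-D3(BJ)/def2-SVP in the gas phase came out 4.9 kcal/mol too high.

Every further number describes that same saddle point, counted in another kind of energy. Zero-point energy is the vibrational energy a molecule keeps even at absolute zero. With it the step carries a barrier of 20.3 kcal/mol above the separated molecules, in electronic energy with zero-point energy at ωB97M-V/def2-TZVP//B3LYP-D3(BJ)/def2-SVP in the gas phase. Enthalpy brings a barrier of 19.5 kcal/mol above the separated molecules, in enthalpy at ωB97M-V/def2-TZVP//B3LYP-D3(BJ)/def2-SVP in the gas phase. Passing to free energy, the calculation arrives at a barrier of 33.7 kcal/mol above the separated molecules, in free energy (harmonic, 1 atm) at ωB97M-V/def2-TZVP//B3LYP-D3(BJ)/def2-SVP in the gas phase. Another treatment of the low modes yields a barrier of 34.0 kcal/mol above the separated molecules, in free energy (low modes after Grimme, 1 atm) at ωB97M-V/def2-TZVP//B3LYP-D3(BJ)/def2-SVP in the gas phase. The harmonic treatment in the other standard state yields a barrier of 31.8 kcal/mol above the separated molecules, in free energy (harmonic, 1 M) at ωB97M-V/def2-TZVP//B3LYP-D3(BJ)/def2-SVP in the gas phase. The low-mode treatment in that state brings a barrier of 32.1 kcal/mol above the separated molecules, in free energy (low modes after Grimme, 1 M) at ωB97M-V/def2-TZVP//B3LYP-D3(BJ)/def2-SVP in the gas phase.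

Now for where the step leads. The path has a -26.0 kcal/mol reaction energy between the minima at the two ends of the path, in electronic energy at ωB97M-V/def2-TZVP//B3LYP-D3(BJ)/def2-SVP in the gas phase. The geometry method gives a -22.5 kcal/mol reaction energy between the minima at the two ends of the path, in electronic energy at B3LYP-D3(BJ)/def2-SVP in the gas phase. The two sides show a -32.2 kcal/mol reaction energy between the separate, relaxed molecules of the two sides, in electronic energy at ωB97M-V/def2-TZVP//B3LYP-D3(BJ)/def2-SVP in the gas phase. The blind forecast of -26.0 kcal/mol for the reaction energy in electronic energy between the separate, relaxed molecules of the two sides at ωB97M-V/def2-TZVP//B3LYP-D3(BJ)/def2-SVP in the gas phase came out 6.2 kcal/mol too high.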